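Start with the drawing alone: `Br/[C:8](=[CH:5]\CCC[CH:9]=[CH2:4])[CH:3]=[CH2:1]>>Br[C:8]1=[CH:3][CH2:1][CH2:4][C@H:9]2CCC[C@H:5]21`. What sits on the reacting atoms? Bromine stands on C8, an inner carbon of the chain C1, C3, C8, C5. C3 carries hydrogen, and C1 is a methylene end. C5 and C9 each hold one end of a tether of three methylene groups, and C4 is a second methylene end.

What has to change? Two bonds form, C5-C9 and C1-C4. C8-C3 rises to a double bond, while C5-C8, C3-C1 and C9-C4 each drop to a single bond. The product has a six-membered ring of C8, C3, C1, C4, C9 and C5, fused at C5-C9 to a five-membered ring that holds the tether, and the bromine stays on C8. As drawn, from left to right, this step is an intramolecular Diels-Alder reaction.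

Where do the structures behind the energies come from? The saddle point and the minima on both sides were optimised at B3LYP-D3(BJ)/def2-SVP, and every other level here is a single point on those geometries. That saddle point is cis. How high does it stand at the level of its own geometry? What do the other levels give on the same structures? And how far does each of those barriers lie from the first?

Unless something else is named, an energy here is an electronic energy at B3LYP-D3(BJ)/def2-SVP in the gas phase and a barrier is counted from the reactant at its lowest located minimum. The starting value is a barrier of 22.9 kcal/mol in electronic energy above the reactant at its lowest located minimum at B3LYP-D3(BJ)/def2-SVP in the gas phase. Next, one basis set and two functionals: the first single point yields a barrier of 27.5 kcal/mol in electronic energy above the reactant at its lowest located minimum at B3LYP/6-31G(d)//B3LYP-D3(BJ)/def2-SVP in the gas phase. The second functional on that basis set yields a barrier of 22.3 kcal/mol in electronic energy above the reactant at its lowest located minimum at B3LYP-D3(BJ)/6-31G(d)//B3LYP-D3(BJ)/def2-SVP in the gas phase. The remaining level keeps the functional of the geometry and takes another basis set, with a barrier of 25.3 kcal/mol in electronic energy above the reactant at its lowest located minimum at B3LYP-D3(BJ)/def2-TZVP//B3LYP-D3(BJ)/def2-SVP in the gas phase.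

What about the two ends of the path? The same four levels speak to that as well. The level of the geometry has a reaction energy that comes to -36.2 kcal/mol in electronic energy between the reactant and the product, each at its lowest located minimum at B3LYP-D3(BJ)/def2-SVP in the gas phase. The first single point yields a reaction energy that comes to -34.4 kcal/mol in electronic energy between the reactant and the product, each at its lowest located minimum at B3LYP/6-31G(d)//B3LYP-D3(BJ)/def2-SVP in the gas phase. The second brings a reaction energy that comes to -37.3 kcal/mol in electronic energy between the reactant and the product, each at its lowest located minimum at B3LYP-D3(BJ)/6-31G(d)//B3LYP-D3(BJ)/def2-SVP in the gas phase. The third brings a reaction energy that comes to -30.7 kcal/mol in electronic energy between the reactant and the product, each at its lowest located minimum at B3LYP-D3(BJ)/def2-TZVP//B3LYP-D3(BJ)/def2-SVP in the gas phase.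

Only now comes the sceptic's measure: how far does each barrier stand from the value at the geometry's own level? Taking the levels in the same order, from B3LYP-D3(BJ)/def2-SVP to B3LYP/6-31G(d)//B3LYP-D3(BJ)/def2-SVP the barrier, counted from the reactant at its lowest located minimum, rises by 4.6 kcal/mol; both barriers are in electronic energy in the gas phase. For the second single point, from B3LYP-D3(BJ)/def2-SVP to B3LYP-D3(BJ)/6-31G(d)//B3LYP-D3(BJ)/def2-SVP the barrier, counted from the reactant at its lowest located minimum, moves by 0.6 kcal/mol: the two values count as about the same; both barriers are in electronic energy in the gas phase. For the third, from B3LYP-D3(BJ)/def2-SVP to B3LYP-D3(BJ)/def2-TZVP//B3LYP-D3(BJ)/def2-SVP the barrier, counted from the reactant at its lowest located minimum, rises by 2.4 kcal/mol; both barriers are in electronic energy in the gas phase.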